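Which bonds change in `CCCC[C@:1]1([Cl:2])[N:9]=[N:6]1>>CCCC[C:1][Cl:2].[N:9]#[N:6]`, and what does the barrier of this step come to in two kinds of calculation?

As drawn, from left to right, this step is a loss of dinitrogen from a diazirine to a carbene.

The bonds to be broken are C1-N9 and C1-N6; these two are the only bonds that break. Both are ring bonds, and C1 is the atom they share. No bond forms between atoms that stand apart in the reactant. N9-N6 stays intact and rises from a double bond to a triple bond.

The reactant is a neutral molecule built on a three-membered ring of C1, N9 and N6. Each nitrogen has two neighbours, C1 and the other nitrogen, and neither bears a hydrogen or any group. C1 is the one carbon of the ring and holds four bonds: two into the ring, one to Cl2 and one to an unbranched butyl chain. It bears no hydrogen. The four carbons of that chain carry no labels, and none of their bonds stands among those that change. C1-Cl2 is drawn as a single bond on both sides of the arrow, so the drawn structures show no change in it.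

One molecule gives two, and the ring is gone. What is new on the right is free dinitrogen, made of N9 and N6 alone, and a neutral carbene in which C1 has two neighbours, Cl2 and the butyl chain.

Counted from the reactant at its lowest located minimum: electronic energies, gas phase, geometries from B3LYP-D3(BJ)/def2-SVP throughout. At B3LYP-D3(BJ)/def2-SVP this step's barrier is 34.7 kcal/mol, at B3LYP-D3(BJ)/def2-TZVP 29.8 kcal/mol: a move by -4.9 kcal/mol. Over 56 steps of the class, computed alike, that change has a median of -4.4 kcal/mol; its middle eight tenths run from -5.3 kcal/mol to -3.3 kcal/mol: this step lies inside that span. In eight of ten or more of these steps the class's median, added to the barrier at B3LYP-D3(BJ)/def2-SVP, gave the barrier at B3LYP-D3(BJ)/def2-TZVP to within 1.1 kcal/mol: on a next step of the class computed alike allow for that much. This step's own sum, 30.3 kcal/mol, misses its barrier at B3LYP-D3(BJ)/def2-TZVP by 0.5 kcal/mol: within the allowance; with nothing added the two barriers lie 4.9 kcal/mol apart; this step is itself among the 56 steps counted.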